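Exam question: follow the reaction of `C=[N+]1CCC(=O)[N-]1` with `C#CCO` along its path, and state which bonds change, in what sequence, and how high the barrier stands.

The reaction as drawn is `O=C1CC[N+:9](=[CH2:4])[N-:8]1.OC[C:7]#[CH:2]>>O=C1CC[N:9]2[CH2:4][CH:2]=[C:7](CO)[N:8]12`. The step drawn here, read from left to right, is a 1,3-dipolar cycloaddition of an azomethine imine to an alkyne.

At the reactant end there are two partners. One is a five-membered ring holding a carbonyl group, two methylene groups and two adjacent nitrogens. In that ring, N8 carries the formal negative charge and is bonded to the carbonyl carbon. N9 carries the formal positive charge and is joined by a double bond to C4, a methylene carbon outside the ring. The other partner is a three-carbon chain with a triple bond between C2 and C7. C2 is the terminal alkyne carbon, and C7 bears the hydroxymethyl group. In the drawing of this end, C4 has no bond to C2 and N8 has no bond to C7.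

The right-hand side of the reaction is a bicyclic molecule with two five-membered rings sharing a nitrogen-nitrogen bond. Two bonds form. C4-C2 is a new bond, and N8-C7 is a new bond. C4-N9 drops to a single bond. C2-C7 is drawn triple on the left and double on the right, and the hydroxymethyl group stays on C7.

For the numbers, energies are given in electronic energy at B3LYP-D3(BJ)/def2-SVP in the gas phase and a barrier is counted from the complex of the two partners, unless something else is named. Bond orders are Wiberg bond orders in the IAO basis and charges are IAO charges.

The atoms to look at are the pairs C4 and C2, and N8 and C7. 2% into the stretch of the path in which the bonds change, the electronic energy at B3LYP-D3(BJ)/def2-SVP in the gas phase stands at 4.7 kcal/mol above the complex of the two partners; C4-C2 is 2.66 Å long (bond order 0.07), N8-C7 is 2.68 Å long (0.05).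

Where does the transition state lie? The transition state lies at 33% of the stretch of the path in which the bonds change. The calculation assigns the step an 11.1 kcal/mol barrier at B3LYP-D3(BJ)/def2-SVP in the gas phase, in electronic energy, above the complex of the two partners. Beside it stands a 14.4 kcal/mol barrier at ωB97M-V/def2-TZVP//B3LYP-D3(BJ)/def2-SVP in the gas phase, in electronic energy, above the complex of the two partners.

Do C4-C2 and N8-C7 change together or one after the other? Along the path N8-C7 lags behind C4-C2. In the calculation, C4-C2 has made half of its change by 42% of the stretch of the path in which the bonds change, and N8-C7 has made half of its change by 63% of that stretch.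

Then C4-C2 and N8-C7 are the bonds to read again. 77% into the stretch of the path in which the bonds change, the electronic energy at B3LYP-D3(BJ)/def2-SVP in the gas phase stands at 19.5 kcal/mol below the complex of the two partners; C4-C2 is 1.57 Å long (bond order 0.95), N8-C7 is 1.87 Å long (0.70).

From the point at 77% of that stretch the energy has 35.6 kcal/mol yet to fall to the minimum at the product end of the path. For the whole step, the calculation arrives at a -55.1 kcal/mol reaction energy at B3LYP-D3(BJ)/def2-SVP in the gas phase, in electronic energy, between the minima at the two ends of the path.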